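The reacting atoms of `[CH2:1]=[NH+:7][CH2-:6]` carry hydrogens and nothing else: C1 and C6 are methylene ends, and N7 between them holds one hydrogen and the positive charge, with the negative charge drawn on C6. In `CC(=O)c1ccc(C[C:4]#[CH:5])cc1` the end carbon C5 carries one hydrogen, while C4 carries a methylene group joined to a benzene ring with an acetyl group in the para position.

What does the step do to these atoms? As drawn, it is `[CH2:1]=[NH+:7][CH2-:6].CC(=O)c1ccc(C[C:4]#[CH:5])cc1>>CC(=O)c1ccc(C[C:4]2=[CH:5][CH2:1][NH:7][CH2:6]2)cc1`. Bonds C1-C5 and C6-C4 form, and C1-N7 drops to a single bond. C5-C4 is drawn double in the product, inside a ring of five atoms.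

As drawn, from left to right, this step is a 1,3-dipolar cycloaddition of an azomethine ylide to an alkyne.

What might the structures promise? The forecaster reasoned that no ester or aryl group tempers the two ylide ends. It judged the frontier orbital of the ylide to lie high and the gap to the alkyne to be small. The forecaster thought the alkyne essentially unactivated. The barrier should come to little beyond the cost of bending the alkyne ends and aligning the two partners. The reaction energy should be strongly negative. The forecaster reasoned that two new carbon-carbon sigma bonds would far outweigh the lost alkyne pi bond and the ylide conjugation. The ylide should also shed its charge separation and become an ordinary secondary amine.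

How high is the barrier? Unless something else is named, barriers are counted from the complex of the two partners and given in electronic energy, in the gas phase, at ωB97M-V/def2-TZVP//B3LYP-D3(BJ)/def2-SVP. The calculation finds a 7.0 kcal/mol barrier in electronic energy above the complex of the two partners at ωB97M-V/def2-TZVP//B3LYP-D3(BJ)/def2-SVP in the gas phase. The blind forecast of 6.0 kcal/mol for the barrier in electronic energy above the complex of the two partners at ωB97M-V/def2-TZVP//B3LYP-D3(BJ)/def2-SVP in the gas phase lies 1.0 kcal/mol under the calculated value and counts as a hit.

What happens to that figure as the kind of energy changes? Zero-point energy is the vibrational energy that a molecule keeps even at absolute zero. Once it is included, the step shows a 7.7 kcal/mol barrier in electronic energy with zero-point energy above the complex of the two partners at ωB97M-V/def2-TZVP//B3LYP-D3(BJ)/def2-SVP in the gas phase. Enthalpy is the next kind, with a 6.6 kcal/mol barrier in enthalpy above the complex of the two partners at ωB97M-V/def2-TZVP//B3LYP-D3(BJ)/def2-SVP in the gas phase. Free energy comes next, and the harmonic treatment gives a 9.7 kcal/mol barrier in free energy (harmonic, 1 atm) above the complex of the two partners at ωB97M-V/def2-TZVP//B3LYP-D3(BJ)/def2-SVP in the gas phase. Treating the low modes after Grimme gives a 9.0 kcal/mol barrier in free energy (low modes after Grimme, 1 atm) above the complex of the two partners at ωB97M-V/def2-TZVP//B3LYP-D3(BJ)/def2-SVP in the gas phase. A change of standard state brings a 9.7 kcal/mol barrier in free energy (harmonic, 1 M) above the complex of the two partners at ωB97M-V/def2-TZVP//B3LYP-D3(BJ)/def2-SVP in the gas phase. With the low modes treated after Grimme, that state brings a 9.0 kcal/mol barrier in free energy (low modes after Grimme, 1 M) above the complex of the two partners at ωB97M-V/def2-TZVP//B3LYP-D3(BJ)/def2-SVP in the gas phase.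

Where does the step lead? The path shows a -75.9 kcal/mol reaction energy in electronic energy between the minima at the two ends of the path at B3LYP-D3(BJ)/def2-SVP in the gas phase. The same minima show a -81.4 kcal/mol reaction energy in electronic energy between the minima at the two ends of the path at ωB97M-V/def2-TZVP//B3LYP-D3(BJ)/def2-SVP in the gas phase. The blind forecast of -66.0 kcal/mol for the reaction energy in electronic energy between the minima at the two ends of the path at ωB97M-V/def2-TZVP//B3LYP-D3(BJ)/def2-SVP in the gas phase lies 15.4 kcal/mol over the calculated value.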